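`[Pd+:5]([c:6]1nnc2n1nc(Oc1c(ccc(c1)C(F)(F)F)-c1cncnc1)cc2)(<-[OH:1][B-:2](O)(O)[c:4]1sccc1)<-[P:3](C(C)C)(C(C)C)C(C)C`

Both sides of this step keep the same palladium, Pd5, and the same fused triazole-pyridazine ring system on it through C6. Out on that ring system, an ether oxygen links a benzene ring carrying a trifluoromethyl group and a pyrimidine ring, and that whole arm rides along untouched. Here is the step: `[Pd+:5]([c:6]1nnc2n1nc(Oc1c(ccc(c1)C(F)(F)F)-c1cncnc1)cc2)(<-[OH:1][B-:2](O)(O)[c:4]1sccc1)<-[P:3](C(C)C)(C(C)C)C(C)C>>[Pd:5](<-[OH:1][B:2](O)O)([c:6]1n2c(nn1)ccc(Oc1cc(ccc1-c1cncnc1)C(F)(F)F)n2)(<-[P:3](C(C)C)(C(C)C)C(C)C)[c:4]1sccc1`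

What happens here is an aryl transfer from boron to palladium (a transmetalation). The traveller is the thiophene ring, attached through C4, while B2 also carries hydroxyl groups and O1, the oxygen that links boron to palladium. The energies and structures are those of OrbMol v2 (a neural network potential). Pd5 carries triisopropylphosphine through P3, and at the start C4 is bound to B2 and already reaches the fourth site on Pd5.

The drawing leaves plenty open. How far has C4 travelled toward Pd5 at the top of the climb, and has it let go of B2 by then? What stands across from what around palladium? Does the bond from palladium to the ring system take part? What happens to the link between boron and O1, and to the angles at B2?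

The bond Pd5-C4 is completed, and C4-B2 is lost. In the first minimum Pd5-C4 is 2.31 Å, at the transition state 2.14 Å, in the second minimum 2.03 Å. In the first minimum C4-B2 is 1.66 Å, at the transition state 1.94 Å. At the saddle point C4 stands opposite P3, and O1 opposite C6. At the transition state the angle C6-Pd5-O1 comes to 172°; it is 175° in the first minimum and 170° in the second minimum. Pd5-C6 runs from 1.96 Å through 1.96 Å in the transition structure to 1.95 Å. B2-O1 is 1.54 Å in the first minimum, 1.48 Å in the transition structure and 1.41 Å in the second minimum. The sum of the three oxygen-boron-oxygen angles at B2 goes from 329° in the first minimum to 340° in the transition structure and to 360° in the second minimum. The potential approximates ωB97M-V in def2-TZVPD.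

Now for the energies. Gas-phase electronic energy is meant, measured from the starting form. The path from there crosses a saddle point 7.1 kcal/mol above the start. The barrier comes from one starting conformer. The end lies 4.3 kcal/mol below the start. From the second minimum, the path faces a return barrier of 11.4 kcal/mol. The other steps of the cycle were not calculated.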